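What did the forecaster have in hand? It had the structures, the bonds that change, the level and the medium, and it could see no number of the calculation. The reaction as drawn is `COC(=O)[C:3](C)=[N+:4]=[N-:1].C[C:6]#[C:5]c1ncco1>>COC(=O)[C@:3]1(C)[N:4]=[N:1][C:6](C)=[C:5]1c1ncco1`. The step drawn here, read from left to right, is a 1,3-dipolar cycloaddition of a diazo compound to an alkyne. Partner A is `COC(=O)[C:3](C)=[N+:4]=[N-:1]`, which bears N1, C3 and N4, and partner B is `C[C:6]#[C:5]c1ncco1`, which bears C5 and C6. As drawn, C3 is doubly bonded to N4 and N4 to N1, with a formal positive charge on N4 and a formal negative charge on N1. C3 also carries the ester group and a methyl group. C5 and C6 are joined by a triple bond, with the oxazole ring on C5 and a methyl group on C6. Two bonds form, C3-C5 and N1-C6, and these close a five-membered ring in which N1 and N4 stand side by side.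

What has to be known? There is the height of the barrier, then the lengths of the two new bonds at the saddle point, then the place of that saddle point along the path.

The forecaster reasoned that no bond would be fully broken, so the barrier should be set by bending the two linear units toward the ring and by the match of the frontier orbitals. The forecaster argued that groups on both partners would mute their reactivity, and it inferred a barrier from that. It thought the oxazole ring on C5 would conjugate with the developing double bond. The forecaster reasoned that orbital overlap would be best in the carbon-carbon bond, so C3-C5 should be the shorter of the two at the saddle point. It expected N1-C6 to lag. Both distances should stand far from their final values, and the forecaster concluded that the transition state would be early.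

Now the calculation, and the shape of the path comes before any height. The path has a single stage, with a single imaginary frequency of 439i cm-1. Does that mode stretch both new bonds? C3-C5 makes up 50% of the stretching of the two forming bonds in the imaginary mode, and N1-C6 makes up 50% of the stretching of the two forming bonds in the imaginary mode.

How high is the climb? What follows is electronic energy at ωB97M-V/def2-TZVP on geometries from B3LYP-D3(BJ)/def2-SVP in the gas phase, with each barrier counted from the complex of the two partners, wherever nothing else is named. Keeping the structures of the saddle point and of the minima on both sides as B3LYP-D3(BJ)/def2-SVP gave them, the barrier in electronic energy above the complex of the two partners in the gas phase is 23.0 kcal/mol at B3LYP-D3(BJ)/def2-SVP, 23.2 kcal/mol at B3LYP/6-31G(d), 24.8 kcal/mol at M06-2X/6-311+G(d,p), 26.3 kcal/mol at ωB97X-D/def2-TZVP and 23.6 kcal/mol at ωB97M-V/def2-TZVP. The blind forecast of 20.0 kcal/mol for the barrier in electronic energy above the complex of the two partners at ωB97M-V/def2-TZVP//B3LYP-D3(BJ)/def2-SVP in the gas phase turned out 3.6 kcal/mol too low. And what separates the two ends of the path? The step comes with a reaction energy of -46.6 kcal/mol at ωB97M-V/def2-TZVP//B3LYP-D3(BJ)/def2-SVP in the gas phase, in electronic energy, between the minima at the two ends of the path.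

Next, the geometry of the saddle point. The optimised structure has C3-C5 measuring 2.30 Å at the transition state, and the forecast of 2.25 Å for C3-C5 turned out 0.05 Å too short, which counts as a hit. Then comes N1-C6 measuring 2.14 Å, and the forecast of 2.50 Å for N1-C6 turned out 0.36 Å too long. The guess that C3-C5 would be the shorter of the two, with N1-C6 lagging, did not hold. The ring as closed supplies the yardstick, with C3-C5 measuring 1.50 Å at the product end of the path and N1-C6 measuring 1.43 Å.

Lengths alone leave the place on the path open. For what comes next, the bond orders are of Wiberg's kind, in the IAO basis and the charges are IAO charges, at B3LYP-D3(BJ)/def2-SVP. How far have the new bonds come? The saddle point shows a bond order of 0.26 for C3-C5 at the transition state and a bond order of 0.33 for N1-C6. C3-C5 has made 27% of its change in bond order, and N1-C6 has made 30% of its change in bond order. On average the two forming bonds stand at 28% of their change in bond order. The blind forecast that the transition state would be early holds: the saddle point is early.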